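One group separates the two reactions. The diene `[CH2:1]=[CH:2]/[CH:3]=[CH:6]/SC` carries a methylthio group on C6, and the diene `C=C/C=C/C` carries a methyl group on that same carbon. The rest of each diene is identical, and both meet the same partner, `[CH2:4]=[C:8]1CC(=O)OC1=O`, whose methylene carbon C4 is double-bonded to the ring carbon C8.

Where does this group sit relative to the reacting atoms? In each reaction C1-C4 and C6-C8 form, C1-C2, C3-C6 and C4-C8 each drop to a single bond, and C2-C3 rises to a double bond. The group sits directly on an atom that gains a bond.

What does the exchange at C6 do to the barrier? What follows is electronic energy at ωB97M-V/def2-TZVP on geometries from B3LYP-D3(BJ)/def2-SVP in the gas phase wherever nothing else is named, with each barrier counted from the separated molecules. Going from the methyl member to the methylthio member lowers the barrier in electronic energy above the separated molecules at ωB97M-V/def2-TZVP//B3LYP-D3(BJ)/def2-SVP in the gas phase by 4.3 kcal/mol, from 14.9 kcal/mol to 10.6 kcal/mol.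

Next comes the transition state of each member. The calculation locates an exo arrangement in both, with the reacting atoms in a ring of six atoms. Where on the path does each one stand? The bond orders are of Wiberg's kind, in the IAO basis, at B3LYP-D3(BJ)/def2-SVP. In this measure, the transition state is early in both members.

The group stands on C6. The bond to ask about then is C6-C8: how far has it come in each member? The share of its change in bond order that C6-C8 has made at the transition state of the methylthio member, 15%, is smaller than that at the transition state of the methyl member, 21%.

C1 stands at the other end of the diene from C6, and C1-C4 is the other forming bond. How do the members compare there, and in the mean of the two forming bonds? The two members are about the same in the mean share of their change in bond order that the two forming bonds have made and the share of its change in bond order that C1-C4 has made, all at the transition state.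

Within each member, which of the two new bonds has come further? At the transition state of the methyl member, C1-C4 is further along than C6-C8, and at the transition state of the methylthio member, C6-C8 is less advanced than C1-C4.

How evenly do the two bonds change? The synchronicity at the transition state of the methyl member, 0.61, is larger than that at the transition state of the methylthio member, 0.47.

Where does the step end? Each reaction arrives at its ring-closed product, `CS[C@@H]1C=CCC[C@]12CC(=O)OC2=O` for the methylthio member and `C[C@@H]1C=CCC[C@]12CC(=O)OC2=O` for the methyl member. The reaction energy in electronic energy between the separate, relaxed molecules of the two sides at ωB97M-V/def2-TZVP//B3LYP-D3(BJ)/def2-SVP in the gas phase for the methyl member, -46.6 kcal/mol, and that for the methylthio member, -47.2 kcal/mol, are about the same.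

And how do the two barriers stand at the level used for the geometries? The barrier in electronic energy above the separated molecules at B3LYP-D3(BJ)/def2-SVP in the gas phase for the methyl member, 7.3 kcal/mol, is higher than that for the methylthio member, 1.2 kcal/mol.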